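One partner is `CC/[CH:1]=[N+:4](/C)[CH2-:7]`. Its carbon C1 carries an ethyl group and one hydrogen, its carbon C7 is a bare methylene end, and the nitrogen N4 between them carries a methyl group. N4 is drawn with a formal positive charge and C7 with a formal negative charge, and C1 is joined to N4 by a double bond. The other partner is `OC[C:8]#[CH:6]`, a terminal alkyne. Its carbon C8 carries a hydroxymethyl group, and its carbon C6 carries one hydrogen.

Which bonds can form? Each end of the nitrogen partner has to find one end of the alkyne, and two pairings exist. In the substituted carbon at unsubstituted carbon path, `CC/[CH:1]=[N+:4](/C)[CH2-:7].OC[C:8]#[CH:6]>>CC[C@@H:1]1[N:4](C)[CH2:7][C:8](CO)=[CH:6]1`, C1-C6 and C7-C8 form, and the product is `CC[C@H]1C=C(CO)CN1C`. In the substituted carbon at substituted carbon path, `CC/[CH:1]=[N+:4](/C)[CH2-:7].OC[C:8]#[CH:6]>>CC[C@H:1]1[N:4](C)[CH2:7][CH:6]=[C:8]1CO`, C1-C8 and C7-C6 form, and the product is `CC[C@@H:1]1[C:8](CO)=[CH:6][CH2:7][N:4]1C`. Either way a five-membered ring closes, made of N4, C1, C7 and the two alkyne carbons. C1-N4 drops to a single bond, and the triple bond between C6 and C8 ends as a double bond in the ring. The pairing can be read from the product. With C1-C6, the ring atom C6 stands between the carbons bearing the ethyl and hydroxymethyl groups. With C1-C8, those two carbons are ring neighbours.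

Which pairing should have the lower barrier? The forecaster reasoned that the two paths would differ only in the pairing of the substituents at the forming bonds. It judged both the ethyl group and the hydroxymethyl group to be electronically mild. The forecaster thought that contact between the two groups would be the deciding factor. It expected the two groups to approach each other where C1 meets C8. It expected no such contact where C1 meets C6 and C7 meets C8. The forecaster expected that the path joining substituted carbon to unsubstituted carbon would have the lower barrier.

Energies are given in electronic energy at ωB97M-V/def2-TZVP//B3LYP-D3(BJ)/def2-SVP in the gas phase and a barrier is counted from the separated molecules, unless something else is named. The blind forecast that the substituted carbon at unsubstituted carbon path would have the lower barrier does not hold: the barrier in electronic energy above the separated molecules at ωB97M-V/def2-TZVP//B3LYP-D3(BJ)/def2-SVP in the gas phase on the substituted carbon at substituted carbon path, -0.3 kcal/mol, and that on the substituted carbon at unsubstituted carbon path, -0.3 kcal/mol, are about the same.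

How far apart do the two saddle points lie? The barrier in electronic energy above the separated molecules at ωB97M-V/def2-TZVP//B3LYP-D3(BJ)/def2-SVP in the gas phase of the substituted carbon at unsubstituted carbon path and that of the substituted carbon at substituted carbon path lie 0.0 kcal/mol apart, which counts as about the same. The substituted carbon at substituted carbon path and the substituted carbon at unsubstituted carbon path lie too close to name a winner.

The charges are IAO charges and the bond orders are of Wiberg's kind, in the IAO basis, at B3LYP-D3(BJ)/def2-SVP. With that settled, how far have the forming bonds come at each saddle point? What of the pair C1-C6 and C7-C8? C1-C6 stands at 17% of its change in bond order at the transition state of the substituted carbon at unsubstituted carbon path, and C7-C8 stands at 16% of its change in bond order. At the transition state of the substituted carbon at unsubstituted carbon path, C1-C6 and C7-C8 are about equally far along. And the pair C1-C8 and C7-C6? C1-C8 stands at 15% of its change in bond order at the transition state of the substituted carbon at substituted carbon path, and C7-C6 stands at 18% of its change in bond order. At the transition state of the substituted carbon at substituted carbon path, C7-C6 and C1-C8 are about equally far along. For the place of the saddle point along the reaction, the transition state is early in both paths.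

What do the charges add? The two alkyne carbons can be set side by side. The optimised structure of one path has C6 with a charge of -0.27 e at the transition state of the substituted carbon at unsubstituted carbon path and C8 with a charge of -0.09 e. That of the other path has C6 with a charge of -0.27 e at the transition state of the substituted carbon at substituted carbon path and C8 with a charge of -0.10 e. Turning to the nitrogen partner, the two paths are about the same in the charge on C1 and the charge on C7, all at the transition state.

What of the two products, with their different ring positions for the hydroxymethyl group? The reaction energy in electronic energy between the separate, relaxed molecules of the two sides at ωB97M-V/def2-TZVP//B3LYP-D3(BJ)/def2-SVP in the gas phase on the substituted carbon at substituted carbon path, -87.7 kcal/mol, and that on the substituted carbon at unsubstituted carbon path, -87.6 kcal/mol, are about the same.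

The barriers return once more in a second form, and the barrier in electronic energy above the separated molecules at B3LYP-D3(BJ)/def2-SVP in the gas phase on the substituted carbon at substituted carbon path, -3.1 kcal/mol, and that on the substituted carbon at unsubstituted carbon path, -3.1 kcal/mol, are about the same.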